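Which bonds change in the step `CC(C)O[C:9](=[O:8])[CH:7]=[C:10]=[O:4].CO[C:2]#[CH:1]>>CO[c:2]1[o:8][c:9](OC(C)C)[cH:7][c:10](=[O:4])[cH:1]1`, and what can its energy teach about a further step of its class?

In `CC(C)O[C:9](=[O:8])[CH:7]=[C:10]=[O:4]`, the reacting oxygen O8 is the carbonyl oxygen of an isopropyl ester, and its carbon C9 is joined to C7, which bears one hydrogen. The other reacting atom of this molecule, C10, is the ketene carbon, double-bonded to both C7 and O4. The alkyne `[CH:1]#[C:2]OC` carries a methoxy group on C2 and a hydrogen on C1.

The step drawn here, read from left to right, is a [4+2] cycloaddition of an alpha-oxoketene with an alkyne to a 4H-pyran-4-one.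

Two bonds are new on the product side: O8-C2 joins the ester oxygen to the alkyne carbon with the methoxy group, and C10-C1 joins the ketene carbon to the alkyne carbon with the hydrogen. No bond is gone as drawn: the old bonds that change, change in multiplicity. O8-C9 drops to a single bond, and C7-C10 drops to a single bond. C9-C7 rises to a double bond. The triple bond C2-C1 becomes a double bond. The product `CO[c:2]1[cH:1][c:10](=[O:4])[cH:7][c:9](OC(C)C)[o:8]1` is one six-membered ring of five carbons and one oxygen. Its ring path runs O8, C2, C1, C10, C7, C9 and back to O8, and O4 stands outside the ring as the carbonyl oxygen on C10.

Only the level of the energy changes: the geometries are those of B3LYP-D3(BJ)/def2-SVP; the comparison is of electronic energies in the gas phase; reaction energies are differences between the separate, relaxed molecules of the two sides. From B3LYP/def2-SVP to B3LYP-D3(BJ)/def2-SVP this step's reaction energy goes from -54.1 kcal/mol to -60.1 kcal/mol: a shift of -6.0 kcal/mol. In this class, with 277 steps counted, the median shift is -6.0 kcal/mol, with eight of ten between -7.2 kcal/mol and -4.8 kcal/mol; this step is among those counted and lies inside that span. On a further step of the class, the reaction energy at B3LYP-D3(BJ)/def2-SVP is estimated as the one at B3LYP/def2-SVP less 6.0 kcal/mol, usually to within 1.2 kcal/mol, as far as that span reaches from the median; such a margin covers the move from one level to the other and says nothing of the error left at the second. Worked on this step, -54.1 kcal/mol less 6.0 kcal/mol makes -60.1 kcal/mol: the value at B3LYP-D3(BJ)/def2-SVP, to the tenth.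

How often such an estimate holds was counted on some computed cases of the class; for further cases it may hold less often.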